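Which bonds are lost and which are new when `C[C@@:2]1(C(=O)C(F)(F)F)[CH2:4][C:6](=O)[O:3]1>>C[C:2](C(=O)C(F)(F)F)=[O:3].O=[C:6]=[CH2:4]` is read from left to right?

C4-C2 breaks and O3-C6 breaks, and no pair of atoms that stands apart in the reactant becomes bonded. C4-C6 rises to a double bond, and C2-O3 rises to a double bond.

As drawn, from left to right, this step is a [2+2] cycloreversion of a beta-lactone to a ketene and a carbonyl compound.

The reactant is a lactone whose ring has four members, three carbons and one oxygen. C2 is the ring carbon bonded to O3 and C4; it carries a methyl group and a carbonyl group whose carbon bears a trifluoromethyl group, and it is a stereocentre as drawn. C4 is a methylene group between C2 and C6. C6 is the lactone carbonyl carbon, with its own doubly bonded oxygen, and O3 is the ring oxygen between C6 and C2.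

Two separate molecules stand on the product side. `C[C:2](=[O:3])C(=O)C(F)(F)F` is a diketone, with O3 as the oxygen of the carbonyl group at C2, and the two carbonyl carbons are directly bonded. As a carbonyl carbon, C2 is no stereocentre. `[CH2:4]=[C:6]=O` is the ketene, in which C6 is bonded to its oxygen and to C4, and C4 is a methylene end.

Electronic energies in the gas phase are used throughout; a reaction energy is the difference between the separate, relaxed molecules of the two sides; both levels are run on one set of geometries, from B3LYP-D3(BJ)/def2-SVP.

At M06-2X/def2-TZVP this step's reaction energy is 29.7 kcal/mol; at ωB97M-V/def2-TZVP it is 31.1 kcal/mol: the reaction energy shifts by +1.4 kcal/mol.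

Within the class, over 167 counted steps, the same change of level shifts the reaction energy by +1.6 kcal/mol in the median, by +1.0 kcal/mol to +2.1 kcal/mol in eight of ten; this step is among those counted and lies inside that span.

With a further step of this class in hand, the estimate of the reaction energy at ωB97M-V/def2-TZVP is the value at M06-2X/def2-TZVP plus 1.6 kcal/mol; 0.6 kcal/mol is the margin, as far as that span reaches from the median; what the margin covers is the shift's spread among the counted steps, not the error of either level.

This step by the rule: 29.7 kcal/mol plus 1.6 kcal/mol comes to 31.3 kcal/mol; the value computed at ωB97M-V/def2-TZVP is 31.1 kcal/mol; the two values lie 0.2 kcal/mol apart, inside the margin.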